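`C1CC([C@@H:11]2[C@H:4]3[CH:5]=[CH:9][C@H:3]([CH:2]=[CH:8]3)[CH2:6]2)C1>>[cH:9]1[cH:5][cH:4][cH:8][cH:2][cH:3]1.C1CC([CH:11]=[CH2:6])C1`

`c1coc([C@H:11]2[C@H:4]3[CH:5]=[CH:9][C@H:3]([CH:2]=[CH:8]3)[CH2:6]2)n1>>[cH:9]1[cH:5][cH:4][cH:8][cH:2][cH:3]1.c1coc([CH:11]=[CH2:6])n1`

One class holds both reactions shown: taken from left to right as drawn, either one is a retro-Diels-Alder loss of an alkene from a bicyclooctadiene to an arene.

The cyclobutyl member and the oxazol-2-yl member share one carbon skeleton and one set of bond changes. The left-hand side of each holds a single molecule, a bicyclooctadiene whose bridgehead atoms C3 and C4 are linked by three bridges: C5 and C9, joined by a double bond; C2 and C8, joined by a double bond; and the saturated pair C6 and C11. The right-hand side of each holds two molecules, benzene and a substituted ethene. C4-C11 breaks and C3-C6 breaks. C6-C11 rises to a double bond, and this double bond is the one in the ethene. Atoms C3, C2, C8, C4, C5 and C9 make up the benzene ring, in which C4-C5, C4-C8, C9-C3 and C3-C2 gain double-bond character. C5-C9 and C2-C8, drawn double on the left-hand side, are ring bonds of benzene on the right-hand side.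

The one group changed stands on C11: a cyclobutyl group in the cyclobutyl member, an oxazol-2-yl group in the oxazol-2-yl member. On the left-hand side it sits directly on a reacting atom, C11, which carries the breaking bond C4-C11. On the right-hand side it sits on C11 of the ethene, at one end of the double bond C6-C11, and the benzene carries neither group.

At neither level is a structure relaxed again: reactants and products stand as optimised at B3LYP-D3(BJ)/def2-SVP; what is compared throughout is the electronic reaction energy in the gas phase; two reaction energies within 1.0 kcal/mol of each other are too close to call; otherwise the more negative one is named as the lower; either member's reaction energy is a difference between the separate, relaxed molecules of the two sides: right-hand side less left-hand side.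

At B3LYP-D3(BJ)/def2-SVP, -5.6 kcal/mol is computed as the reaction energy of the cyclobutyl member, -8.1 kcal/mol as that of the oxazol-2-yl member; the difference comes to 2.5 kcal/mol, and the lower value belongs to the oxazol-2-yl member.

The reaction energies at B3LYP-D3(BJ)/def2-TZVP are -11.9 kcal/mol (the cyclobutyl member) and -14.3 kcal/mol (the oxazol-2-yl member), so that the oxazol-2-yl member lies 2.4 kcal/mol lower.

The difference, the oxazol-2-yl member's reaction energy less the cyclobutyl member's, is itself a reaction energy: that of a formal exchange, the oxazol-2-yl member's reaction run forwards and the cyclobutyl member's run backwards.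

As the level changes, the cyclobutyl member's reaction energy shifts by -6.3 kcal/mol, the oxazol-2-yl member's by -6.2 kcal/mol; the difference reads -2.5 kcal/mol at B3LYP-D3(BJ)/def2-SVP and -2.4 kcal/mol at B3LYP-D3(BJ)/def2-TZVP and so changes by 0.1 kcal/mol.

In this class, where 86 pairs of 83 reactions are counted, a reaction energy shifts by 6.2 kcal/mol in the median, a difference by 0.3 kcal/mol (sizes only); eight in ten differences change by 1.0 kcal/mol at most; ranking is possible at B3LYP-D3(BJ)/def2-SVP for 40 pairs: at B3LYP-D3(BJ)/def2-TZVP the ranking comes out the same in 31, opposite in none, too close to call in 9; that count includes this pair.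

For a pair of the class that was not counted, take the difference as it stands at B3LYP-D3(BJ)/def2-SVP and use that value at B3LYP-D3(BJ)/def2-TZVP: eight pairs out of ten stay within 1.0 kcal/mol; the ranking is kept in 31 of 40 ranked pairs; single reaction energies are shifted at least twice as much, 6.2 kcal/mol against 0.3 kcal/mol in the median; whether either level is right in itself, these counts do not say.

For this pair the rule is off by 0.1 kcal/mol, a miss within the 1.0 kcal/mol that covers eight pairs in ten; the ranking is the same both times: the oxazol-2-yl member lies lower at B3LYP-D3(BJ)/def2-SVP and at B3LYP-D3(BJ)/def2-TZVP.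

How often such an estimate holds was counted on some computed cases of the class; for further cases it may hold less often.

B3LYP-D3(BJ)/def2-TZVP puts the reaction energies too low: on the same geometries ωB97M-V/def2-TZVP gives -0.9 kcal/mol for the cyclobutyl member and -2.1 kcal/mol for the oxazol-2-yl member.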